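`CO[B:6](OC)[CH2:4][C:1]#[C:7]c1ncco1.C[CH:3]=[O:9]>>CO[B:6](OC)[O:9][C@H:3](C)[C:7](c1ncco1)=[C:1]=[CH2:4]`

`CO[B:6](OC)[CH2:4][C:1]#[C:7]C#N.C[CH:3]=[O:9]>>CO[B:6](OC)[O:9][C@@H:3](C)[C:7](C#N)=[C:1]=[CH2:4]`

The pair shown is made of two reactions of a single class: each time, from left to right as drawn, a propargylboration of an aldehyde, in which the far end of the triple bond takes the carbonyl carbon over a ring of six.

The single change between the two structures is the group on C7: an oxazole ring, bound through its carbon between oxygen and nitrogen, in the oxazol-2-yl member, and a cyano group, bound through its carbon, in the cyano member. The left-hand side of each reaction holds two separate molecules. One is acetaldehyde, with the carbonyl carbon C3 and the carbonyl oxygen O9. The other is a boron compound in which B6 carries two methoxy groups and the methylene carbon C4, and C4 stands on C1, one end of the triple bond C1-C7. The right-hand side holds one molecule, an allene with a terminal methylene at C4, a central carbon C1 and C7 at its substituted end. For both members, two bonds form, C7-C3 and B6-O9, and C4-B6 breaks. C1-C4 rises to a double bond, C7-C1 is a double bond in place of the triple bond, and O9-C3 drops to a single bond. B6 now stands on O9 as part of a borate. On each side the changed group sits directly on C7, an atom whose bonds change: at the end of the triple bond on the left, and on the allene carbon that bears C3 on the right.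

Two reaction energies within 1.0 kcal/mol of each other are too close to call; otherwise the more negative one is named as the lower; the four numbers rest on the structures optimised in the gas phase; the level B3LYP-D3(BJ)/def2-SVP and electronic energy are common to the four reaction energies; both reaction energies are defined alike: the difference between the separate, relaxed molecules of the two sides, with the left-hand side subtracted.

In the gas phase the reaction energy of the oxazol-2-yl member is -47.8 kcal/mol and that of the cyano member -42.5 kcal/mol: the oxazol-2-yl member is lower in reaction energy by 5.3 kcal/mol.

For the reaction energy in a conductor-like polarizable continuum model of acetonitrile the calculation returns -43.8 kcal/mol for the oxazol-2-yl member and -39.2 kcal/mol for the cyano member: the oxazol-2-yl member is lower in reaction energy by 4.6 kcal/mol.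

On paper, the cyano member's reaction forwards and the oxazol-2-yl member's backwards add up to an exchange, whose energy is the cyano member's reaction energy less the oxazol-2-yl member's.

The shifts from the gas phase to the conductor-like model of acetonitrile are +4.0 kcal/mol (the oxazol-2-yl member) and +3.3 kcal/mol (the cyano member); the difference reads +5.3 kcal/mol in the gas phase and +4.6 kcal/mol in the conductor-like model of acetonitrile and so changes by 0.7 kcal/mol.

For this class the count runs over 37 pairs, which draw on 41 reactions: signs aside, the median is 3.5 kcal/mol for a reaction energy's shift and 0.4 kcal/mol for a difference's change, and 0.8 kcal/mol bounds the change in eight pairs out of ten; 26 pairs can be ranked in the gas phase, and in the conductor-like model of acetonitrile the ranking is unchanged in 26, reversed in none and lost, as too close, in none; the pairs counted for the class include this pair.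

On a further pair from this class, carry the difference in the gas phase over unchanged; eight times out of ten the difference in the conductor-like model of acetonitrile lies within 0.8 kcal/mol of that; the ranking is kept in 26 of 26 ranked pairs; for a single reaction energy the median shift is 3.5 kcal/mol: at least twice a difference's 0.4 kcal/mol; the counts compare one setting with the other and give no verdict on the continuum model.

Carried over unchanged, this pair's difference would be off by 0.7 kcal/mol, within the 0.8 kcal/mol allowed; the oxazol-2-yl member stays the lower member, in the gas phase and in the conductor-like model of acetonitrile.

How often such an estimate holds was counted on some computed cases of the class; for further cases it may hold less often.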